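Which bonds have to be made and broken, and between which labelled atoms, in `CCC(=O)[N-:9][N+:2](C)=[CH2:5].CC(=O)[C:7]#[CH:8]>>CCC(=O)[N:9]1[N:2](C)[CH2:5][CH:8]=[C:7]1C(C)=O`? As drawn, from left to right, this step is a 1,3-dipolar cycloaddition of an azomethine imine to an alkyne.

Two bonds form, C5-C8 and N9-C7. C5-N2 drops to a single bond. C8-C7, a triple bond on the left, is a double bond on the right. Of the bonds drawn on the left, none is gone on the right.

What does the azomethine imine bring to these bonds? It is an open chain of C5, N2 and N9. C5 is a methylene end with two hydrogens. N2 carries a methyl group and a positive formal charge. N9 carries a negative formal charge and a propanoyl group, bonded through its carbonyl carbon.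

What does the alkyne bring? C7 carries an acetyl group, also bonded through its carbonyl carbon, and C8 carries one hydrogen.

What stands on the right? The product is one neutral molecule with a five-membered ring. The ring runs from N9 through N2, C5 and C8 to C7, and N9-C7 closes it. The formal charges of the left side are gone.

Reaction energies are differences between the separate, relaxed molecules of the two sides; electronic energies in the gas phase are used throughout; one set of geometries, optimised at B3LYP-D3(BJ)/def2-SVP, serves both levels.

This step's reaction energy is -58.8 kcal/mol at B3LYP/def2-SVP and -67.6 kcal/mol at B3LYP-D3(BJ)/def2-SVP; the shift is -8.8 kcal/mol.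

For this class (448 counted steps), shifts run from -9.6 kcal/mol to -6.9 kcal/mol in eight cases of ten, with a median of -8.1 kcal/mol; this step is among those counted and lies inside that span.

With a further step of this class in hand, the class's rule gives that step's reaction energy at B3LYP-D3(BJ)/def2-SVP as the one at B3LYP/def2-SVP less 8.1 kcal/mol, allowing 1.5 kcal/mol (how far that span reaches from its median); such a margin covers the move from one level to the other and says nothing of the error left at the second.

Worked on this step, -58.8 kcal/mol less 8.1 kcal/mol makes -66.9 kcal/mol, against -67.6 kcal/mol at B3LYP-D3(BJ)/def2-SVP; the difference, 0.7 kcal/mol, is inside the margin; taken over unchanged, the value at B3LYP/def2-SVP would lie 8.8 kcal/mol from the one at B3LYP-D3(BJ)/def2-SVP.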